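In `C[C@H:1]([CH3:5])[Br:6]` the carbon C1 carries the bromine Br6, one hydrogen and two methyl groups; one of these methyl carbons is C5, and H5 is one of its hydrogens. The partner `C[O-:3]` is a methyl group on an oxygen, O3, with a formal negative charge. On the way to `C[OH:3]`, `[CH2:5]=[CH:1]C` and `[Br-:6]`, O3-H5 forms, H5-C5 breaks and C1-Br6 breaks, and C5-C1 rises to a double bond. The shape of the transition state is anti.

The forecaster reasoned that the anti arrangement should give the easiest route for such an elimination. It reasoned that the bromide should leave readily and that the small oxygen anion would stay reactive in a continuum without explicit solvent molecules. A barrier of limited height was therefore expected. For the reaction energy, the forecaster argued that the new bond from oxygen to hydrogen and the new pi bond should release energy. It thought that the continuum would stabilise the small anion more than the bromide, so that some of this release should be taken back.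

For the energies, the level is ωB97M-V/def2-TZVP//B3LYP-D3(BJ)/ma-def2-SVP (no p functions on hydrogen) in a conductor-like polarizable continuum model of acetonitrile and the energies are given in electronic energy, unless something else is named; a barrier is counted from the separated molecules; the geometries were optimised in that medium too. The saddle point then stands at a barrier in electronic energy above the separated molecules at ωB97M-V/def2-TZVP//B3LYP-D3(BJ)/ma-def2-SVP (no p functions on hydrogen) in a conductor-like polarizable continuum model of acetonitrile that comes to 6.7 kcal/mol. On the height of this step, the blind forecast of 14.0 kcal/mol for the barrier in electronic energy above the separated molecules at ωB97M-V/def2-TZVP//B3LYP-D3(BJ)/ma-def2-SVP (no p functions on hydrogen) in a conductor-like polarizable continuum model of acetonitrile came out 7.3 kcal/mol too high. The balance between the two sides is a -38.0 kcal/mol reaction energy in electronic energy between the separate, relaxed molecules of the two sides at ωB97M-V/def2-TZVP//B3LYP-D3(BJ)/ma-def2-SVP (no p functions on hydrogen) in a conductor-like polarizable continuum model of acetonitrile. The blind forecast of -27.0 kcal/mol for the reaction energy in electronic energy between the separate, relaxed molecules of the two sides at ωB97M-V/def2-TZVP//B3LYP-D3(BJ)/ma-def2-SVP (no p functions on hydrogen) in a conductor-like polarizable continuum model of acetonitrile came out 11.0 kcal/mol too high.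

The same saddle point can be quoted in other kinds of energy. With the vibrational ground state included, going from electronic energy to electronic energy with zero-point energy at B3LYP-D3(BJ)/ma-def2-SVP (no p functions on hydrogen) in a conductor-like polarizable continuum model of acetonitrile lowers the barrier, counted from the separated molecules, by 1.4 kcal/mol. The next kind yields a barrier in enthalpy above the separated molecules at ωB97M-V/def2-TZVP//B3LYP-D3(BJ)/ma-def2-SVP (no p functions on hydrogen) in a conductor-like polarizable continuum model of acetonitrile that comes to 5.4 kcal/mol. The free energy of activation is the free energy of the saddle point minus that of the starting molecules, the quantity that enters a rate expression. In its plain form the calculation finds a barrier in free energy (harmonic, 1 atm) above the separated molecules at ωB97M-V/def2-TZVP//B3LYP-D3(BJ)/ma-def2-SVP (no p functions on hydrogen) in a conductor-like polarizable continuum model of acetonitrile that comes to 14.2 kcal/mol. A different treatment of the low modes leads to a barrier in free energy (low modes after Grimme, 1 atm) above the separated molecules at ωB97M-V/def2-TZVP//B3LYP-D3(BJ)/ma-def2-SVP (no p functions on hydrogen) in a conductor-like polarizable continuum model of acetonitrile that comes to 15.0 kcal/mol. With the other standard state the result is a barrier in free energy (low modes after Grimme, 1 M) above the separated molecules at ωB97M-V/def2-TZVP//B3LYP-D3(BJ)/ma-def2-SVP (no p functions on hydrogen) in a conductor-like polarizable continuum model of acetonitrile that comes to 13.1 kcal/mol.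

Next come other levels of theory: on the geometries optimised at B3LYP-D3(BJ)/ma-def2-SVP (no p functions on hydrogen), the saddle point's and those of the minima on both sides, the barrier in electronic energy above the separated molecules in a conductor-like polarizable continuum model of acetonitrile comes to 4.8 kcal/mol at B3LYP-D3(BJ)/ma-def2-SVP (no p functions on hydrogen), 1.8 kcal/mol at B3LYP-D3(BJ)/def2-TZVP, 3.2 kcal/mol at PBE0-D3(BJ)/def2-TZVP and 6.7 kcal/mol at ωB97M-V/def2-TZVP. Then the medium: going from the gas phase to a conductor-like polarizable continuum model of dichloromethane at B3LYP-D3(BJ)/ma-def2-SVP (no p functions on hydrogen), both on the geometries optimised in a conductor-like polarizable continuum model of acetonitrile, in electronic energy, raises the barrier, counted from the separated molecules, by 21.7 kcal/mol. For the medium of the geometries, going from the gas phase to a conductor-like polarizable continuum model of acetonitrile at B3LYP-D3(BJ)/ma-def2-SVP (no p functions on hydrogen), both on the geometries optimised in a conductor-like polarizable continuum model of acetonitrile, in electronic energy, raises the barrier, counted from the separated molecules, by 23.9 kcal/mol. For the third medium, going from the gas phase to a conductor-like polarizable continuum model of water at B3LYP-D3(BJ)/ma-def2-SVP (no p functions on hydrogen), both on the geometries optimised in a conductor-like polarizable continuum model of acetonitrile, in electronic energy, raises the barrier, counted from the separated molecules, by 24.3 kcal/mol.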